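Start with what the drawing settles, since nothing else here can be trusted without a number: `[CH:5]#[N+:7][NH-:6].C[C:4]#[C:8]c1cc(F)cc(F)c1>>C[c:4]1[cH:5][n:7][nH:6][c:8]1-c1cc(F)cc(F)c1`. The partner `[CH:5]#[N+:7][NH-:6]` adds across the triple bond of `C[C:4]#[C:8]c1cc(F)cc(F)c1`, and the product `C[c:4]1[cH:5][n:7][nH:6][c:8]1-c1cc(F)cc(F)c1` holds a ring of five atoms. Two new bonds must form, C5-C4 and N6-C8. C4 carries a methyl group in both members. C8 carries the group that varies. In the 3,5-difluorophenyl member the fluorinated ring is bonded straight to C8. In the benzyl member, drawn as `C[C:4]#[C:8]Cc1ccccc1`, a methylene stands between C8 and the phenyl ring. The change thus sits on an atom that gains a bond.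

What can structures alone offer about the barrier? An expectation, and nothing firmer. The forecaster reasoned that the ring on C8 would extend conjugation over the triple bond and lower its empty orbital. It expected the two fluorine atoms to enhance this withdrawal. The forecaster argued that the methylene of the benzyl group would cut off conjugation and leave the alkyne sluggish. It expected the 3,5-difluorophenyl member to have the lower barrier, and it guessed a size for the gap.

The setting, unless another is named: electronic energy, ωB97M-V/def2-TZVP//B3LYP-D3(BJ)/def2-SVP, the gas phase, with a barrier measured from the complex of the two partners. On the order of the two members, the blind forecast that the 3,5-difluorophenyl member would have the lower barrier holds: the barrier in electronic energy above the complex of the two partners at ωB97M-V/def2-TZVP//B3LYP-D3(BJ)/def2-SVP in the gas phase for the 3,5-difluorophenyl member, 14.5 kcal/mol, is lower than that for the benzyl member, 16.5 kcal/mol. The blind forecast of 3.0 kcal/mol for the gap by which the 3,5-difluorophenyl member would lie below the other, both barriers taken in electronic energy above the complex of the two partners at ωB97M-V/def2-TZVP//B3LYP-D3(BJ)/def2-SVP in the gas phase, came out 1.0 kcal/mol too large, which counts as a hit.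

What, then, does the change of group do, member against member? The barrier in electronic energy above the complex of the two partners at ωB97M-V/def2-TZVP//B3LYP-D3(BJ)/def2-SVP in the gas phase of the 3,5-difluorophenyl member lies 2.0 kcal/mol below that of the benzyl member.

A barrier is one number, and the saddle point itself still has to be examined. That calls for a definition: by bond order is meant the Wiberg bond order in the IAO basis, at B3LYP-D3(BJ)/def2-SVP. The varied group stands on C8. The bond to ask about next is N6-C8. N6-C8 at the transition state of the benzyl member, 2.43 Å, is shorter than that bond at the transition state of the 3,5-difluorophenyl member, 2.47 Å.

What about the other new bond, the one remote from the varied group? The 3,5-difluorophenyl member shows 2.30 Å for C5-C4 and 2.47 Å for N6-C8 at the transition state of the 3,5-difluorophenyl member, and the benzyl member shows 2.30 Å for C5-C4 and 2.43 Å for N6-C8 at the transition state of the benzyl member. The two members are about the same in the C5-C4 distance, the mean share of their change in bond order that the two forming bonds have made and the synchronicity, all at the transition state.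

How do the two new bonds stand against each other within each member? At the transition state of the 3,5-difluorophenyl member, C5-C4 and N6-C8 are about equally far along, and at the transition state of the benzyl member, C5-C4 and N6-C8 are about equally far along. Where on the path does the saddle point sit? The transition state is early in both members.

Where does the step end? The reaction energy in electronic energy between the minima at the two ends of the path at ωB97M-V/def2-TZVP//B3LYP-D3(BJ)/def2-SVP in the gas phase for the 3,5-difluorophenyl member, -104.1 kcal/mol, is lower than that for the benzyl member, -102.7 kcal/mol.

One check remains: how far do the barriers hang on the level used? The 3,5-difluorophenyl member has a 13.6 kcal/mol barrier in electronic energy above the complex of the two partners at B3LYP-D3(BJ)/def2-SVP in the gas phase for the 3,5-difluorophenyl member. The benzyl member has a 15.1 kcal/mol barrier in electronic energy above the complex of the two partners at B3LYP-D3(BJ)/def2-SVP in the gas phase for the benzyl member.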